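Ethene meets a trimethylcyclopropane and gives one open-chain alkene: `[CH2:1]=[CH2:3].C[CH:5]1C[C:2]1(C)[CH3:4]>>C[CH:5](C[C:2](C)=[CH2:4])[CH2:3][CH3:1]`. How high is the barrier, and which of the two forming bonds, C5-C3 or H4-C1, is further along at the transition state? Give the answer in the following convention. The RGD1 data set gives the saddle point and the energies: electronic energies at B3LYP-D3/TZVP in the gas phase, each side as the set optimised it, each molecule on its own. Ours, on the set's geometries, are the bond orders (Wiberg, IAO basis) and the IAO charges, at B3LYP-D3(BJ)/def2-SVP. The set assigned the saddle point to this reaction with a trained classifier, and it reports no path followed from it at a DFT level.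

Begin with the drawn structures. In the reactant, C2 and C5 are neighbours in a three-membered ring, and C4 is a methyl carbon on C2 that carries H4. In the product the ring is gone. C2-C5 breaks and C4-H4 breaks, while C5-C3 forms and H4-C1 forms. C2-C4 rises to a double bond, and C3-C1 drops to a single bond. The reacting atoms form a ring of six at the transition state.

What would one say about the numbers from the structures alone? The forecaster reasoned that ethene carries no polarising group and that the gain should come from opening the small ring and from the new bond of C1 to hydrogen. It mistakenly treated the strained ring bond C2-C5 as an ordinary carbon-carbon single bond, and reasoned that this bond would have to be stretched while the hydrogen shifts, so the barrier should be high. The forecaster expected that barrier to stay below the cost of simple homolysis of the ring. It expected C2-C5 to be considerably extended but short of broken. The forecaster thought that C5-C3 would be the longer of the two distances.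

Now the energies. The calculation finds a 61.3 kcal/mol barrier above the separate reactants. The blind forecast of 46.0 kcal/mol for the barrier was 15.3 kcal/mol too low. The product side comes out with a -31.5 kcal/mol reaction energy. The way back faces a reverse barrier of 92.8 kcal/mol above the product.

Next, the geometry of the six-atom ring. The optimised saddle point has H4-C1 at 1.47 Å and C5-C3 at 2.27 Å and C4-H4 at 1.32 Å and C2-C5 at 2.12 Å at the transition state. For the new carbon-carbon bond: the forecast of 2.30 Å for C5-C3 was 0.03 Å too long, which counts as a hit. On the ring bond, the forecast of 2.10 Å for C2-C5 was 0.02 Å too short, which counts as a hit.

That leaves the question of how far each forming bond has come: C5-C3 has made 45% of its change in bond order, and H4-C1 has made 40% of its change in bond order. At the transition state, H4-C1, C5-C3 and C4-H4 are about equally far along.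

The answer: a barrier of 61.3 kcal/mol above the separate reactants at B3LYP-D3/TZVP; C5-C3 and H4-C1 equally far along at the transition state.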